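Look at what is drawn on the board. The azide `CS(=O)(=O)[N:8]=[N+:9]=[N-:7]` carries a sulfonyl group on N8, and N7 is its terminal nitrogen. It is the same azide in both reactions. The alkyne `CC(C)(C)[C:3]#[CH:4]` has a tert-butyl group on C3, and the alkyne `COB(OC)[C:3]#[CH:4]` has a dimethoxyboryl group on that same carbon; in both, C4 carries only hydrogen. You can write the tert-butyl reaction as `CS(=O)(=O)[N:8]=[N+:9]=[N-:7].CC(C)(C)[C:3]#[CH:4]>>CC(C)(C)[c:3]1[n:8](S(C)(=O)=O)[n:9][n:7][cH:4]1`, and the dimethoxyboryl reaction as `CS(=O)(=O)[N:8]=[N+:9]=[N-:7].COB(OC)[C:3]#[CH:4]>>COB(OC)[c:3]1[n:8](S(C)(=O)=O)[n:9][n:7][cH:4]1`. What must happen? N8-C3 forms, N7-C4 forms, and a ring of five atoms closes. So the one group we changed sits directly on an atom that takes a new bond.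

What would you forecast from these structures alone? The forecaster reasoned that the empty p orbital on boron would conjugate with the triple bond. It thought that boron could absorb the negative character developing on C3. The tert-butyl group should offer neither kind of help and should stand in the way of the sulfonyl nitrogen arriving at C3. The forecaster expected the dimethoxyboryl member to have the lower barrier by a clear margin.

Now the barriers. Energies are given in electronic energy at ωB97M-V/def2-TZVP//B3LYP-D3(BJ)/def2-SVP in the gas phase and a barrier is counted from the separated molecules, unless something else is named. The blind forecast that the dimethoxyboryl member would have the lower barrier holds: the barrier in electronic energy above the separated molecules at ωB97M-V/def2-TZVP//B3LYP-D3(BJ)/def2-SVP in the gas phase for the tert-butyl member, 17.8 kcal/mol, is higher than that for the dimethoxyboryl member, 15.6 kcal/mol. On the size of the gap, the blind forecast of 5.0 kcal/mol for the gap by which the dimethoxyboryl member would lie below the other, both barriers taken in electronic energy above the separated molecules at ωB97M-V/def2-TZVP//B3LYP-D3(BJ)/def2-SVP in the gas phase, came out 2.8 kcal/mol too large. Going from the dimethoxyboryl group to the tert-butyl group, the barrier in electronic energy above the separated molecules at ωB97M-V/def2-TZVP//B3LYP-D3(BJ)/def2-SVP in the gas phase of the tert-butyl member lies 2.2 kcal/mol above that of the dimethoxyboryl member.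

What do you find at each transition state? Start with N8-C3, the bond that closes onto the carbon carrying the varied group. N8-C3 at the transition state of the dimethoxyboryl member, 2.29 Å, is shorter than that bond at the transition state of the tert-butyl member, 2.39 Å. Then take N7-C4, at the carbon that carries only hydrogen. You need one convention here: the bond orders are of Wiberg's kind, in the IAO basis, at B3LYP-D3(BJ)/def2-SVP. The two members are about the same in the N7-C4 distance, the mean share of their change in bond order that the two forming bonds have made and the synchronicity, all at the transition state. Now compare the two forming bonds inside each member. N7-C4 at the transition state of the dimethoxyboryl member, 2.02 Å, is shorter than N8-C3, 2.29 Å, and N8-C3 at the transition state of the tert-butyl member, 2.39 Å, is longer than N7-C4, 2.04 Å. Where on the path does each transition state stand? The transition state is early in both members.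

Where does the step end? The reaction energy in electronic energy between the separate, relaxed molecules of the two sides at ωB97M-V/def2-TZVP//B3LYP-D3(BJ)/def2-SVP in the gas phase for the dimethoxyboryl member, -63.7 kcal/mol, and that for the tert-butyl member, -63.7 kcal/mol, are about the same. You can set a second pair of barriers beside the first: the barrier in electronic energy above the separated molecules at B3LYP-D3(BJ)/def2-SVP in the gas phase for the dimethoxyboryl member, 6.7 kcal/mol, is lower than that for the tert-butyl member, 9.8 kcal/mol.

And the N8-C3 distance at the transition state: does it go along with the barrier?

In this pair the lower barrier in electronic energy above the separated molecules at ωB97M-V/def2-TZVP//B3LYP-D3(BJ)/def2-SVP in the gas phase goes with the shorter N8-C3 distance at the transition state.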